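The question is how the barrier of the step below differs from level to level when all structures come from one optimisation.

The structures as drawn, `O=[N+]([O-])c1cccc([C:8]#[N+:1][O-:9])c1.CC(=O)[C:5]#[CH:2]>>CC(=O)[c:5]1[c:8](-c2cccc([N+](=O)[O-])c2)[n:1][o:9][cH:2]1`, put a phenyl ring with a nitro group in the meta position on C8 and an acetyl group on C5. C2 carries a hydrogen. C8 is triply bonded to N1, and N1, with a formal positive charge, is bonded to O9, with a formal negative charge. Two bonds must form, C8-C5 and O9-C2. On the right C5, C8, N1, O9 and C2 stand in a ring of five atoms, with the acetyl group on C5, the aryl ring on C8 and the hydrogen on C2. On the left C8-N1 and C5-C2 are triple bonds, and on the right both stand in that ring.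

The step drawn here, read from left to right, is a 1,3-dipolar cycloaddition of a nitrile oxide to an alkyne.

The saddle point, where the reacting atoms form a ring of five atoms, and the minima on both sides were optimised at B3LYP-D3(BJ)/def2-SVP in gas phase. Every other level is a single point on those structures. How high is the barrier at each level? Which way does each shift go, and how large is it?

Here the level is B3LYP-D3(BJ)/def2-SVP in the gas phase, energies are told in electronic energy and a barrier is measured from the separated molecules, save where something else is named. Take the single points in turn, beginning with the shifts. Going to the opening single point, from B3LYP-D3(BJ)/def2-SVP to B3LYP/6-31G(d)//B3LYP-D3(BJ)/def2-SVP the barrier, counted from the separated molecules, rises by 5.6 kcal/mol; both barriers are in electronic energy in the gas phase. Next, from B3LYP-D3(BJ)/def2-SVP to B3LYP-D3(BJ)/6-31G(d)//B3LYP-D3(BJ)/def2-SVP the barrier, counted from the separated molecules, falls by 1.8 kcal/mol; both barriers are in electronic energy in the gas phase. The third single point brings in another functional on the same basis set, and there from B3LYP-D3(BJ)/def2-SVP to M06-2X/6-31G(d)//B3LYP-D3(BJ)/def2-SVP the barrier, counted from the separated molecules, rises by 3.6 kcal/mol; both barriers are in electronic energy in the gas phase. The fourth differs in functional and basis set alike, and there from B3LYP-D3(BJ)/def2-SVP to ωB97X-D/def2-TZVP//B3LYP-D3(BJ)/def2-SVP the barrier, counted from the separated molecules, rises by 6.4 kcal/mol; both barriers are in electronic energy in the gas phase.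

As for the barriers themselves, keeping the structures of the saddle point and of the minima on both sides as B3LYP-D3(BJ)/def2-SVP gave them, the barrier in electronic energy above the separated molecules in the gas phase is 5.9 kcal/mol at B3LYP-D3(BJ)/def2-SVP, 11.5 kcal/mol at B3LYP/6-31G(d), 4.1 kcal/mol at B3LYP-D3(BJ)/6-31G(d), 9.5 kcal/mol at M06-2X/6-31G(d) and 12.3 kcal/mol at ωB97X-D/def2-TZVP.

What energy separates the two sides of the step at these levels? For the optimisation itself the calculation yields a reaction energy of -84.4 kcal/mol in electronic energy between the separate, relaxed molecules of the two sides at B3LYP-D3(BJ)/def2-SVP in the gas phase. The single points, in the same order, open with a reaction energy of -80.4 kcal/mol in electronic energy between the separate, relaxed molecules of the two sides at B3LYP/6-31G(d)//B3LYP-D3(BJ)/def2-SVP in the gas phase. Next stands a reaction energy of -87.6 kcal/mol in electronic energy between the separate, relaxed molecules of the two sides at B3LYP-D3(BJ)/6-31G(d)//B3LYP-D3(BJ)/def2-SVP in the gas phase. After that comes a reaction energy of -91.1 kcal/mol in electronic energy between the separate, relaxed molecules of the two sides at M06-2X/6-31G(d)//B3LYP-D3(BJ)/def2-SVP in the gas phase. The series closes with a reaction energy of -83.4 kcal/mol in electronic energy between the separate, relaxed molecules of the two sides at ωB97X-D/def2-TZVP//B3LYP-D3(BJ)/def2-SVP in the gas phase.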